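The reaction as drawn is `COC(=O)[C:4]1=[C:9]([N+](=O)[O-])[C@H:2]2O[C@@H:8]1[CH:7]=[CH:3]2>>COC(=O)[C:4]#[C:9][N+](=O)[O-].o1[cH:2][cH:3][cH:7][cH:8]1`. On the left, C9 carries the nitro group and C4 the methyl ester group, and these two carbons share the double bond C4-C9. Next to them stand C2 and C8, each bearing one hydrogen, and a single oxygen atom bridges C2 and C8. C3 and C7 carry hydrogen alone and share a second double bond. The six carbons C2, C9, C4, C8, C7 and C3 make up one ring, and the oxygen closes two five-membered rings across it.

As drawn, from left to right, this step is a retro-Diels-Alder loss of an alkyne from a 7-oxanorbornadiene to a furan.

Reading across the arrow, C2-C9 and C8-C4 break in the same step. C4-C9, drawn double on the left, is drawn triple on the right, in the alkyne that keeps both the nitro group and the ester group. The other fragment is the furan, whose ring holds C2, C3, C7, C8 and the oxygen. Within that ring, C2-C3 and C7-C8 gain double-bond character, and C3-C7 drops to a single bond.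

The structures leave the energies open. How high does the saddle point stand above the reactant, how far apart do the two sides lie, and how far do those numbers differ from one level to another?

The saddle point and the minima on both sides were optimised at B3LYP-D3(BJ)/def2-SVP, and every other level here is a single point on those geometries. What follows is electronic energy at B3LYP-D3(BJ)/def2-SVP in the gas phase wherever nothing else is named, with each barrier counted from the reactant at its lowest located minimum. The calculation assigns the step a 34.8 kcal/mol barrier in electronic energy above the reactant at its lowest located minimum at B3LYP-D3(BJ)/def2-SVP in the gas phase. The two sides of the arrow are separated by a 30.5 kcal/mol reaction energy in electronic energy between the separate, relaxed molecules of the two sides at B3LYP-D3(BJ)/def2-SVP in the gas phase.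

The next single point gives the step a 35.1 kcal/mol barrier in electronic energy above the reactant at its lowest located minimum at B3LYP/6-31G(d)//B3LYP-D3(BJ)/def2-SVP in the gas phase. Its figure for the two sides is a 24.1 kcal/mol reaction energy in electronic energy between the separate, relaxed molecules of the two sides at B3LYP/6-31G(d)//B3LYP-D3(BJ)/def2-SVP in the gas phase. Set against B3LYP-D3(BJ)/def2-SVP, B3LYP/6-31G(d)//B3LYP-D3(BJ)/def2-SVP moves the barrier, counted from the reactant at its lowest located minimum, by 0.3 kcal/mol, which counts as about the same, both in electronic energy in the gas phase.

A different functional on that same basis set gives the step a 41.2 kcal/mol barrier in electronic energy above the reactant at its lowest located minimum at M06-2X/6-31G(d)//B3LYP-D3(BJ)/def2-SVP in the gas phase. For the two sides, this single point has a 35.0 kcal/mol reaction energy in electronic energy between the separate, relaxed molecules of the two sides at M06-2X/6-31G(d)//B3LYP-D3(BJ)/def2-SVP in the gas phase. Set against B3LYP-D3(BJ)/def2-SVP, M06-2X/6-31G(d)//B3LYP-D3(BJ)/def2-SVP raises the barrier, counted from the reactant at its lowest located minimum, by 6.4 kcal/mol, both in electronic energy in the gas phase.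

The remaining single point changes both functional and basis set, and it gives the step a 43.2 kcal/mol barrier in electronic energy above the reactant at its lowest located minimum at ωB97M-V/def2-TZVP//B3LYP-D3(BJ)/def2-SVP in the gas phase. The two sides are separated there by a 33.9 kcal/mol reaction energy in electronic energy between the separate, relaxed molecules of the two sides at ωB97M-V/def2-TZVP//B3LYP-D3(BJ)/def2-SVP in the gas phase. Set against B3LYP-D3(BJ)/def2-SVP, ωB97M-V/def2-TZVP//B3LYP-D3(BJ)/def2-SVP raises the barrier, counted from the reactant at its lowest located minimum, by 8.4 kcal/mol, both in electronic energy in the gas phase.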